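Bonds to track in `C1CC1[C:5]#[N+:1][CH2-:6].C[C:7](C)=[N:8]C(F)(F)F>>C[C:7]1(C)[C:5](C2CC2)=[N:1][CH2:6][N:8]1C(F)(F)F`: C5-C7 and C6-N8 form, C5-N1 drops to a double bond, and C7-N8 drops to a single bond. The step drawn here, read from left to right, is a 1,3-dipolar cycloaddition of a nitrile ylide to an imine. Partner A is `[CH2-:6][N+:1]#[C:5]C1CC1`, which bears N1, C5 and C6, and partner B is `C[C:7](C)=[N:8]C(F)(F)F`, which bears C7 and N8. A three-membered carbon ring sits on C5, two methyl groups sit on C7, and the trifluoromethyl group sits on N8. The product holds a new five-membered ring. C5-C7 joins carbon to carbon, while C6-N8 joins carbon to nitrogen.

Open questions for later me: do the two new bonds get equally far by the saddle point? Which partner gives electrons? How high is the climb, and where does the step end?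

Start with the geometry. The saddle point has a single imaginary frequency of 191i cm-1, and its structure shows C5-C7 at 2.16 Å and C6-N8 at 2.68 Å at the transition state. For scale, the path ends with C5-C7 at 1.53 Å at the product end of the path and C6-N8 at 1.48 Å.

Next, how far along is each bond? Bond orders are Wiberg bond orders in the IAO basis and charges are IAO charges, at B3LYP-D3(BJ)/def2-SVP. C5-C7 stands at 35% of its change in bond order at the transition state, and C6-N8 stands at 13% of its change in bond order. At the transition state, C6-N8 is less advanced than C5-C7. The same structure has C7-N8 with a bond order of 1.50 at the transition state and C6-N1 with a bond order of 1.59. The transition state is early.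

Now the direction of electron flow. Partner A has given up 0.29 e of charge at the transition state, and partner B has taken up 0.29 e of charge at the transition state.

Energies come next. Note the convention: what follows is electronic energy with zero-point energy at ωB97M-V/def2-TZVP on geometries from B3LYP-D3(BJ)/def2-SVP in the gas phase, with each barrier counted from the separated molecules, wherever nothing else is named. Which orbital pairing has the narrower gap? The gap from the HOMO of partner B to the LUMO of partner A at B3LYP-D3(BJ)/def2-SVP, 7.5 eV, is larger than the gap from the HOMO of partner A to the LUMO of partner B at B3LYP-D3(BJ)/def2-SVP, 4.1 eV.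

What does it cost to bend each partner into shape? The electronic distortion energy of partner A at B3LYP-D3(BJ)/def2-SVP in the gas phase, 7.8 kcal/mol, is smaller than that of partner B, 9.4 kcal/mol. Against that cost stands an electronic interaction energy of -20.2 kcal/mol between the two distorted partners at the transition state at B3LYP-D3(BJ)/def2-SVP in the gas phase.

Then the height of the step. The calculation puts the climb at a 1.5 kcal/mol barrier in electronic energy with zero-point energy above the separated molecules at ωB97M-V/def2-TZVP//B3LYP-D3(BJ)/def2-SVP in the gas phase. A second reference point gives a 7.1 kcal/mol barrier in electronic energy with zero-point energy above the complex of the two partners at ωB97M-V/def2-TZVP//B3LYP-D3(BJ)/def2-SVP in the gas phase.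

Last open question: where does the step end? The computed endpoint is a reaction energy that comes to -62.7 kcal/mol in electronic energy with zero-point energy between the separate, relaxed molecules of the two sides at ωB97M-V/def2-TZVP//B3LYP-D3(BJ)/def2-SVP in the gas phase.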